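Student: How far apart do the two barriers of this step lie, and what should I allow for on a next step of its class?

Tutor: Start with the drawing: `C[C:3]#[C:7]C.CCC[S:2][OH:9]>>CCC[S@:2](/[C:7](C)=[CH:3]/C)=[O:9]`. Each alkyne carbon, C3 and C7, carries one methyl group. The sulfur S2 of the sulfenic acid carries a propyl group and the oxygen O9, and O9 carries the hydrogen H9. The step drawn here, read from left to right, is a syn addition of a sulfenic acid to an alkyne over five centres, giving the vinyl sulfoxide. O9-H9 breaks. C3-H9 forms, and C3 now bears a hydrogen and a methyl group; C7-S2 forms, and C7 now bears the sulfur and a methyl group. C3-C7, a triple bond in the alkyne, is a double bond in the vinyl sulfoxide, where S2 is a stereocentre drawn with a double bond to O9. The geometries come from B3LYP-D3(BJ)/def2-SVP; the barriers, electronic energies in the gas phase, count from the separated molecules. This step's barrier reads 17.6 kcal/mol at B3LYP/def2-SVP and 11.2 kcal/mol at B3LYP-D3(BJ)/def2-SVP, a move by -6.4 kcal/mol. In its class 338 steps are computed alike, median move -6.4 kcal/mol; eight of ten of those steps lie between -9.1 kcal/mol and -5.1 kcal/mol: this step lies inside that span. For a next step computed alike, put the B3LYP-D3(BJ)/def2-SVP barrier at the B3LYP/def2-SVP barrier plus the class's median, allowance 2.7 kcal/mol: for eight of ten or more of the counted steps the allowance was enough. Left as they are, this step's two barriers are 6.4 kcal/mol apart; the median puts the sum at 11.2 kcal/mol, a distance of 0.0 kcal/mol: within the allowance. The 338 steps counted include this step.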